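Look at what sits around the sulfur in this step: `C[Si](C)(C)O[C:4]1=[CH:6][CH:10]=[CH:9][CH2:7][S:3](=O)(=O)[CH2:2]1>>C[Si](C)(C)O[C:4](/[CH:6]=[CH:10]\[CH:9]=[CH2:7])=[CH2:2].O=[S:3]=O`. S3 carries two oxygens and stands between two methylene carbons, C2 and C7. Next to C2 lies C4, which bears the trimethylsilyloxy group, and next to C7 lies C9, a carbon of the C9-C10 double bond. The ring of the reactant has seven atoms. The step drawn here, read from left to right, is a cheletropic loss of sulfur dioxide from a 2,7-dihydrothiepine 1,1-dioxide to a hexa-1,3,5-triene whose middle double bond is cis along the chain. C7-S3 and C2-S3 are the two bonds that break, and sulfur dioxide leaves. C7-C9 rises to a double bond, as do C10-C6 and C4-C2, while C9-C10 and C6-C4 drop to single bonds.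

What would you expect from these structures alone? The forecaster reasoned that a stretching carbon-sulfur bond would leave positive character on its carbon. If C7-S3 stretched first, that character should be relayed through C9, C10 and C6 onto C4, where the oxygen lone pair could stabilise it directly. If C2-S3 stretched first, the positive character should sit on C2 and C6, and the oxygen should help far less. The forecaster concluded that C7-S3 would lengthen earlier and that C2-S3 would follow. The forecaster judged that this loss of sulfur dioxide would take heat, and it guessed a barrier on that ground. The forecaster reasoned that both bonds would be well stretched before the triene gained its conjugation. The transition state should therefore sit midway, and the path should descend in one continuous stage.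

Now follow the path from the reactant end. The level is B3LYP-D3(BJ)/def2-SVP in the gas phase and the energies are given in electronic energy, unless something else is named; a barrier is counted from the minimum at the reactant end of the path. By bond order is meant the Wiberg bond order in the IAO basis, by charge the IAO charge. Take C7-S3 and C2-S3: at 26% of the stretch of the path in which the bonds change the electronic energy at B3LYP-D3(BJ)/def2-SVP in the gas phase is 13.5 kcal/mol above the minimum at the reactant end of the path, with C7-S3 at 2.23 Å (bond order 0.46), C2-S3 at 1.88 Å (0.68).

Where does the transition state lie? The transition state lies at 53% of the stretch of the path in which the bonds change.

How high is that saddle point? The climb comes out as a barrier in electronic energy above the minimum at the reactant end of the path at ωB97M-V/def2-TZVP//B3LYP-D3(BJ)/def2-SVP in the gas phase that comes to 33.8 kcal/mol. The path itself has a barrier in electronic energy above the minimum at the reactant end of the path at B3LYP-D3(BJ)/def2-SVP in the gas phase that comes to 17.3 kcal/mol. The blind forecast of 28.0 kcal/mol for the barrier in electronic energy above the minimum at the reactant end of the path at B3LYP-D3(BJ)/def2-SVP in the gas phase was 10.7 kcal/mol too high.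

Do the two bonds change together or one after the other? The blind forecast that C7-S3 would change before C2-S3 along the path holds: along the path C2-S3 lags behind C7-S3. At the transition state, C7-S3 is further along than C2-S3. C7-S3 is half changed at 35% of the stretch of the path in which the bonds change, and C2-S3 is half changed at 64% of that stretch.

On the place of the saddle point, the blind forecast that the transition state would be central holds: the two breaking bonds have made 54% of their change in bond order at the transition state, on average: by that measure (under 40% early, over 60% late) it is central; where it lies on the way, in per cent of the stretch, is another measure. As for the course of the path, the blind forecast that the path would run in one stage does not hold: the path runs in two stages through a single transition state, with no minimum between them.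

At the saddle point itself, look again at C7-S3 and C2-S3: at 53% of the stretch of the path in which the bonds change the electronic energy at B3LYP-D3(BJ)/def2-SVP in the gas phase is 17.3 kcal/mol above the minimum at the reactant end of the path, with C7-S3 at 2.53 Å (bond order 0.21), C2-S3 at 2.02 Å (0.53). The point at 53% of that stretch is not the path's end: its energy stands 6.0 kcal/mol above the minimum at the product end of the path. The calculation gives a reaction energy of 11.3 kcal/mol in electronic energy between the minima at the two ends of the path at B3LYP-D3(BJ)/def2-SVP in the gas phase. B3LYP-D3(BJ)/def2-SVP puts this step's reaction energy too low: on the same geometries ωB97M-V/def2-TZVP gives +24.2 kcal/mol.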